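What number is "the barrier" of the step `[OH+]=C([C:6](F)=[CH2:1])[C:3](Cl)=[CH2:8]>>OC1=[C:3](Cl)[CH2:8][CH2:1][C+:6]1F`, and which other numbers can be quoted for the same saddle point?

The central carbon of the reactant carries an oxygen with one hydrogen and the formal positive charge. On one side of that carbon stands C6, which bears a fluorine and is double-bonded to the methylene end C1. On the other side stands C3, which bears a chlorine and is double-bonded to the methylene end C8. The two methylene ends are the atoms that meet: C1-C8 forms. C1-C6 drops to a single bond, and C3-C8 drops to a single bond, as does the double bond between the central carbon and the oxygen. The product as drawn holds a five-membered ring, in which the carbon with the hydroxyl group is double-bonded to the chlorine-bearing carbon and the formal positive charge stands on the fluorine-bearing carbon. As drawn, from left to right, this step is a Nazarov cyclisation.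

Two things stay open. How high is the saddle point over the reactant, and how far does that height move when one kind of energy is exchanged for the next? Where does the step end?

Energies are given in electronic energy at ωB97M-V/def2-TZVP//B3LYP-D3(BJ)/def2-SVP in the gas phase, unless something else is named, and a barrier is counted from the reactant at its lowest located minimum. Starting from the bare electronic energy, the calculation finds a barrier of 17.6 kcal/mol in electronic energy above the reactant at its lowest located minimum at ωB97M-V/def2-TZVP//B3LYP-D3(BJ)/def2-SVP in the gas phase.

Zero-point energy is the vibrational energy that a molecule keeps even in its lowest vibrational state. With this term included, the step shows a barrier of 17.4 kcal/mol in electronic energy with zero-point energy above the reactant at its lowest located minimum at ωB97M-V/def2-TZVP//B3LYP-D3(BJ)/def2-SVP in the gas phase. Going from electronic energy to electronic energy with zero-point energy at B3LYP-D3(BJ)/def2-SVP in the gas phase moves the barrier, counted from the reactant at its lowest located minimum, by 0.2 kcal/mol, which counts as about the same.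

Enthalpy is the next kind, and here the step has a barrier of 17.0 kcal/mol in enthalpy above the reactant at its lowest located minimum at ωB97M-V/def2-TZVP//B3LYP-D3(BJ)/def2-SVP in the gas phase. Going from electronic energy to enthalpy at B3LYP-D3(BJ)/def2-SVP in the gas phase moves the barrier, counted from the reactant at its lowest located minimum, by 0.6 kcal/mol, which counts as about the same.

Free energy comes after that, and the step carries a barrier of 18.3 kcal/mol in free energy (harmonic, 1 atm) above the reactant at its lowest located minimum at ωB97M-V/def2-TZVP//B3LYP-D3(BJ)/def2-SVP in the gas phase. Going from electronic energy to free energy (harmonic, 1 atm) at B3LYP-D3(BJ)/def2-SVP in the gas phase moves the barrier, counted from the reactant at its lowest located minimum, by 0.7 kcal/mol, which counts as about the same.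

How does the treatment of the low modes change this number? The answer for the step is a barrier of 17.8 kcal/mol in free energy (low modes after Grimme, 1 atm) above the reactant at its lowest located minimum at ωB97M-V/def2-TZVP//B3LYP-D3(BJ)/def2-SVP in the gas phase. Going from electronic energy to free energy (low modes after Grimme, 1 atm) at B3LYP-D3(BJ)/def2-SVP in the gas phase moves the barrier, counted from the reactant at its lowest located minimum, by 0.2 kcal/mol, which counts as about the same.

Last comes the standard state. With the harmonic treatment, the step has a barrier of 18.3 kcal/mol in free energy (harmonic, 1 M) above the reactant at its lowest located minimum at ωB97M-V/def2-TZVP//B3LYP-D3(BJ)/def2-SVP in the gas phase. With the low modes after Grimme, the step has a barrier of 17.8 kcal/mol in free energy (low modes after Grimme, 1 M) above the reactant at its lowest located minimum at ωB97M-V/def2-TZVP//B3LYP-D3(BJ)/def2-SVP in the gas phase.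

That leaves the end of the step. The step has a reaction energy in electronic energy between the minima at the two ends of the path at ωB97M-V/def2-TZVP//B3LYP-D3(BJ)/def2-SVP in the gas phase that comes to -24.7 kcal/mol. The path shows a reaction energy in electronic energy between the minima at the two ends of the path at B3LYP-D3(BJ)/def2-SVP in the gas phase that comes to -23.1 kcal/mol.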